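A forecaster working from the drawing alone could see the atoms, the bonds that change, the level and the medium, and it saw no number of the calculation. The reaction as drawn is `[CH2:4]=[NH+:1][CH2-:8].Brc1ccc([C:7]#[CH:2])cc1>>Brc1ccc([C:7]2=[CH:2][CH2:4][NH:1][CH2:8]2)cc1`. The step drawn here, read from left to right, is a 1,3-dipolar cycloaddition of an azomethine ylide to an alkyne. Partner A is `[CH2:4]=[NH+:1][CH2-:8]`, which bears N1, C4 and C8, and partner B is `[CH:2]#[C:7]c1ccc(Br)cc1`, which bears C2 and C7. In partner A, N1 carries the formal positive charge and stands between C4 and C8; C4 is double-bonded to N1, and C8 carries the formal negative charge. In partner B, C2 and C7 share a triple bond, C2 bears a hydrogen and C7 bears the bromophenyl ring. The new bonds C4-C2 and C8-C7 form, and C4-N1 drops to a single bond. C2-C7 is drawn triple on the left and double on the right. The drawn product ring holds five atoms: N1, C4, C2, C7 and C8.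

The forecaster reasoned that the ylide was highly reactive and would combine readily with the alkyne. It assumed that fixing the two partners would carry an entropic cost. The forecaster reasoned that the open terminal carbon C2 should carry the larger coefficient of the alkyne's accepting orbital. It expected the bromophenyl group to leave C7 the more hindered end. The forecaster concluded that C4-C2 should stand at a shorter distance than C8-C7 at the transition state. The forecaster reasoned that turning a high-energy ylide and a pi bond into two sigma bonds would release much energy. It expected the transition state to come early on the path, with the forming bonds still long and the alkyne only slightly bent.

The path runs in one stage, and its saddle point has a single imaginary frequency of 257i cm-1. The optimised structure places the ylide carbon C4 opposite C2 with a C4-C2 distance of 2.44 Å at the transition state. The forecast of 2.20 Å for C4-C2 is 0.24 Å shorter than the calculated value. Across the other side of the forming ring, the geometry has a C8-C7 distance of 2.64 Å. The forecast of 2.42 Å for C8-C7 is 0.22 Å shorter than the calculated value. The closed ring at the far end of the path has a C4-C2 distance of 1.51 Å at the product end of the path and a C8-C7 distance of 1.52 Å. In the motion across the saddle point, of the stretching of the two forming bonds in the imaginary mode, C4-C2 makes up 69%, and of the stretching of the two forming bonds in the imaginary mode, C8-C7 makes up 31%.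

The next question is how far the bonding has come, and here the charges are IAO charges and the bond orders are of Wiberg's kind, in the IAO basis, at B3LYP-D3(BJ)/def2-SVP. The two new contacts carry a C4-C2 bond order of 0.23 at the transition state and a C8-C7 bond order of 0.15. The bonds already present in the partners show a C4-N1 bond order of 1.34, a C2-C7 bond order of 2.61 and an N1-C8 bond order of 1.40. In terms of progress, C4-C2 has made 19% of its change in bond order, and C8-C7 has made 13% of its change in bond order. The two forming bonds have made 16% of their change in bond order on average. The blind forecast that the transition state would be early holds: the saddle point is early.

Electrons move between the partners on the way up: partner A has given up 0.17 e of charge at the transition state, and partner B has taken up 0.17 e of charge at the transition state. At the ylide carbon that bonds to C2, the path starts from C4 with a charge of -0.38 e at the reactant end of the path and reaches C4 with a charge of -0.30 e at the transition state. The ylide carbon that bonds to C7 goes from C8 with a charge of -0.35 e at the reactant end of the path to C8 with a charge of -0.29 e at the transition state.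

Energies come next. Unless something else is named, an energy here is a free energy (harmonic, 1 atm) at M06-2X/def2-TZVP on geometries from B3LYP-D3(BJ)/def2-SVP in the gas phase and a barrier is counted from the complex of the two partners. Bending the partners into shape is the price of reaching the saddle point, and the electronic distortion energy of partner A at B3LYP-D3(BJ)/def2-SVP in the gas phase, 3.7 kcal/mol, and that of partner B, 4.6 kcal/mol, are about the same. Once distorted, the partners meet with an electronic interaction energy of -10.3 kcal/mol between the two distorted partners at the transition state at B3LYP-D3(BJ)/def2-SVP in the gas phase. Across the whole step the calculation has a reaction energy that comes to -72.0 kcal/mol between the minima at the two ends of the path, in free energy (harmonic, 1 atm) at M06-2X/def2-TZVP//B3LYP-D3(BJ)/def2-SVP in the gas phase. The climb to the saddle point comes out as a barrier of 6.5 kcal/mol above the complex of the two partners, in free energy (harmonic, 1 atm) at M06-2X/def2-TZVP//B3LYP-D3(BJ)/def2-SVP in the gas phase. The blind forecast of 14.0 kcal/mol for the barrier in free energy (harmonic, 1 atm) above the complex of the two partners at M06-2X/def2-TZVP//B3LYP-D3(BJ)/def2-SVP in the gas phase lies 7.5 kcal/mol over the calculated value.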